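Start with what is on the page: `C[CH2:3][OH:7].C[C:8](c1cc(F)cc(F)c1)=[O:6]>>C[CH:3]=[O:7].C[C@H:8](c1cc(F)cc(F)c1)[OH:6]`. C8 is a ketone carbon. It carries a methyl group and an aromatic ring with two fluorines, each meta to the point where the ring joins C8, and it is double-bonded to O6. C3, on the alcohol side, carries a methyl group, the oxygen O7 with its hydrogen H7, and the hydrogen H3. Nothing else is in the flask as drawn: no metal, no base, no acid. Two hydrogens have to change partners. H3-C3 breaks and H3-C8 forms; O7-H7 breaks and H7-O6 forms. C3-O7 rises to a double bond and C8-O6 drops to a single bond.

As drawn, from left to right, this step is an uncatalysed transfer of two hydrogens from an alcohol to a carbonyl group.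

The saddle point and the minima on both sides were optimised at B3LYP-D3(BJ)/def2-SVP, and every other level used here is a single point on those geometries. What does each of those other levels do to the barrier? What height does each one give? And what reaction energy goes with each?

What follows is electronic energy at B3LYP-D3(BJ)/def2-SVP in the gas phase, with each barrier counted from the separated molecules, wherever nothing else is named.

In the calculation, a change of basis set alone comes first: from B3LYP-D3(BJ)/def2-SVP to B3LYP-D3(BJ)/6-31G(d)//B3LYP-D3(BJ)/def2-SVP the barrier, counted from the separated molecules, rises by 3.3 kcal/mol; both barriers are in electronic energy in the gas phase. A second change of basis set alone comes next: from B3LYP-D3(BJ)/def2-SVP to B3LYP-D3(BJ)/def2-TZVP//B3LYP-D3(BJ)/def2-SVP the barrier, counted from the separated molecules, rises by 4.6 kcal/mol; both barriers are in electronic energy in the gas phase. Then a different functional enters, with the first of those two basis sets: from B3LYP-D3(BJ)/def2-SVP to M06-2X/6-31G(d)//B3LYP-D3(BJ)/def2-SVP the barrier, counted from the separated molecules, rises by 6.5 kcal/mol; both barriers are in electronic energy in the gas phase. That functional with the second basis set is the next case: from B3LYP-D3(BJ)/def2-SVP to M06-2X/def2-TZVP//B3LYP-D3(BJ)/def2-SVP the barrier, counted from the separated molecules, rises by 7.3 kcal/mol; both barriers are in electronic energy in the gas phase. A third functional closes the series: from B3LYP-D3(BJ)/def2-SVP to ωB97X-D/6-311+G(d,p)//B3LYP-D3(BJ)/def2-SVP the barrier, counted from the separated molecules, rises by 7.1 kcal/mol; both barriers are in electronic energy in the gas phase.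

What heights do these shifts leave for a chemist to write down? With the saddle point and the minima on both sides kept as optimised at B3LYP-D3(BJ)/def2-SVP, the barrier in electronic energy above the separated molecules in the gas phase comes to 21.8 kcal/mol at B3LYP-D3(BJ)/def2-SVP, 25.1 kcal/mol at B3LYP-D3(BJ)/6-31G(d), 26.4 kcal/mol at B3LYP-D3(BJ)/def2-TZVP, 28.3 kcal/mol at M06-2X/6-31G(d), 29.1 kcal/mol at M06-2X/def2-TZVP and 28.9 kcal/mol at ωB97X-D/6-311+G(d,p).

Now the reaction energies, taken in the same order of levels. The calculation assigns the step as drawn a 4.2 kcal/mol reaction energy between the separate, relaxed molecules of the two sides, in electronic energy at B3LYP-D3(BJ)/def2-SVP in the gas phase. Next in the series stands a 4.9 kcal/mol reaction energy between the separate, relaxed molecules of the two sides, in electronic energy at B3LYP-D3(BJ)/6-31G(d)//B3LYP-D3(BJ)/def2-SVP in the gas phase. After it comes a 4.2 kcal/mol reaction energy between the separate, relaxed molecules of the two sides, in electronic energy at B3LYP-D3(BJ)/def2-TZVP//B3LYP-D3(BJ)/def2-SVP in the gas phase. The second functional brings a 4.1 kcal/mol reaction energy between the separate, relaxed molecules of the two sides, in electronic energy at M06-2X/6-31G(d)//B3LYP-D3(BJ)/def2-SVP in the gas phase. With its other basis set the entry is a 3.4 kcal/mol reaction energy between the separate, relaxed molecules of the two sides, in electronic energy at M06-2X/def2-TZVP//B3LYP-D3(BJ)/def2-SVP in the gas phase. The series closes on a 3.4 kcal/mol reaction energy between the separate, relaxed molecules of the two sides, in electronic energy at ωB97X-D/6-311+G(d,p)//B3LYP-D3(BJ)/def2-SVP in the gas phase.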